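On seeing `C[N:9](CCC[CH2:7][Br:2])[C@@]1(C)c2cc(OC)ccc2OC[C@H]1CO>>c1c(OC)ccc2c1[C@@]([C@@H](CO2)CO)([N+:9]1(C)[CH2:7]CCC1)C.[Br-:2]`, the forecaster pictured N9 attacking C7 and bromide leaving. What happens here is a displacement of bromide by an amine of the same chain, which closes a ring. Read off the drawing, N9-C7 forms and C7-Br2 breaks. The ring that appears in the product holds five atoms, one nitrogen and four carbons. The reactant is neutral, while the product side has a cation and a bromide anion.

The forecaster reasoned that this change in the gas phase would put heavy charge separation into the transition state, with nothing around to ease it. The forecaster thought bromide would have to take up much of its negative charge there, held only by electrostatic attraction to the developing ammonium centre. Several things should pull the other way. The forecaster thought the four-carbon tether would keep the nitrogen lone pair close to C7 and would cost little entropy. The forecaster expected the five-membered closure to allow a nearly collinear approach. The tertiary amine was thought to be a good nucleophile, and bromide was thought to be a good leaving group. Against that, the forecaster reasoned that N9 on a fully substituted ring carbon would be harder to bring in, with the methyl group and the neighbouring hydroxymethyl-bearing carbon close by. From both sides the forecaster inferred a single figure for the free energy barrier. The forecaster expected C7-Br2 to be strongly stretched from its usual length at the transition state. It reasoned that N9-C7 should stay somewhat longer than a finished bond.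

Energies and structures were produced by OrbMol v2 (a neural network potential). Throughout these notes, gas-phase free energy (1 atm, 298 K, low modes treated after Grimme) is meant, measured from the minimum at the start of the path. The bond orders are Wiberg's, computed with GFN2-xTB.

How high is the step? The computation shows a barrier of 27.5 kcal/mol. The blind guess of 22.0 kcal/mol for the barrier lies 5.5 kcal/mol under the calculated value. For the step as a whole, the computed figure is a reaction energy of 9.6 kcal/mol, from one end of the path to the other, with the products together as an ion pair. A single initial conformer stands behind the barrier.

Now for the carbon-bromine bond. The reactant has C7-Br2 measuring 1.95 Å at the reactant end. The saddle point shows C7-Br2 of length 2.53 Å at the saddle. The guess of 2.60 Å for C7-Br2 is 0.07 Å longer than the calculated value. That same structure carries a C7-Br2 bond order of 0.52.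

Last, the carbon-nitrogen bond. The optimised product has N9-C7 at 1.54 Å at the product end. The saddle point carries an N9-C7 bond order of 0.35 in the transition structure, beside N9-C7 at 2.03 Å in the transition state. The guess of 2.10 Å for N9-C7 is 0.07 Å longer than the calculated value. The potential was built to copy ωB97M-V with def2-TZVPD. The reaction energy is uphill only because nothing solvates the ions in the gas phase: in a polar solvent such a ring closure runs downhill, to the ammonium salt.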